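Start with the drawing: `[CH:5]#[N+:7][CH2-:6].C/[CH:2]=[CH:4]\C(F)(F)F>>C[C@H:2]1[CH:5]=[N:7][CH2:6][C@H:4]1C(F)(F)F`. On the alkene, C2 carries a methyl group and C4 carries a trifluoromethyl group, and the two groups stand cis across C2-C4. On the other partner, C5 has one hydrogen and a triple bond to N7, while C6 is a methylene end. N7 bears the formal plus charge and C6 the formal minus. Two bonds form: C5-C2 and C6-C4. C2-C4 drops to a single bond. The product is a five-membered ring with a carbon-nitrogen double bond at C5, and the methyl and trifluoromethyl groups stay on neighbouring ring carbons.

The step drawn here, read from left to right, is a 1,3-dipolar cycloaddition of a nitrile ylide to an alkene.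

The forecaster reasoned that the dipole was among the most reactive of its kind. The forecaster thought the trifluoromethyl group would lower the empty orbital of the alkene and speed the attack. It thought the methyl group on C2 would oppose this mildly. The forecaster judged the pairing of C6 with C4 to be the less favored one. It expected the cis groups to add a penalty, and it expected an early path to keep that penalty small. For the whole step, the forecaster reasoned that trading the dipole for two new sigma bonds and a carbon-nitrogen double bond would carry the energy downhill, and it expected the cis groups on the ring to cost little.

Now for numbers, with one convention in place: unless the sentence names something else, read every energy as electronic energy at ωB97M-V/def2-TZVP on geometries from B3LYP-D3(BJ)/def2-SVP in the gas phase and every barrier as measured from the separated molecules. The calculation arrives at a 3.8 kcal/mol barrier above the separated molecules, in electronic energy at ωB97M-V/def2-TZVP//B3LYP-D3(BJ)/def2-SVP in the gas phase. The blind forecast of 8.0 kcal/mol for the barrier in electronic energy above the separated molecules at ωB97M-V/def2-TZVP//B3LYP-D3(BJ)/def2-SVP in the gas phase proved 4.2 kcal/mol too high.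

A chemist planning a reaction hears several barriers quoted for this one saddle point, so it pays to go through the kinds of energy. Zero-point energy brings a 5.4 kcal/mol barrier above the separated molecules, in electronic energy with zero-point energy at ωB97M-V/def2-TZVP//B3LYP-D3(BJ)/def2-SVP in the gas phase. Next comes a 4.7 kcal/mol barrier above the separated molecules, in enthalpy at ωB97M-V/def2-TZVP//B3LYP-D3(BJ)/def2-SVP in the gas phase.

The free energy of activation is the free-energy difference between the saddle point and the starting molecules, the quantity that governs the rate of the step.

The harmonic treatment yields a 17.9 kcal/mol barrier above the separated molecules, in free energy (harmonic, 1 atm) at ωB97M-V/def2-TZVP//B3LYP-D3(BJ)/def2-SVP in the gas phase. The other handling of the low modes gives a 17.9 kcal/mol barrier above the separated molecules, in free energy (low modes after Grimme, 1 atm) at ωB97M-V/def2-TZVP//B3LYP-D3(BJ)/def2-SVP in the gas phase. Changing the standard state brings a 16.0 kcal/mol barrier above the separated molecules, in free energy (harmonic, 1 M) at ωB97M-V/def2-TZVP//B3LYP-D3(BJ)/def2-SVP in the gas phase. The same change with the other low-mode handling brings a 16.0 kcal/mol barrier above the separated molecules, in free energy (low modes after Grimme, 1 M) at ωB97M-V/def2-TZVP//B3LYP-D3(BJ)/def2-SVP in the gas phase.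

So far every count has started from the separated molecules. There is a second place to start. From there the calculation shows an 8.2 kcal/mol barrier above the complex of the two partners, in electronic energy at ωB97M-V/def2-TZVP//B3LYP-D3(BJ)/def2-SVP in the gas phase. The matching free-energy count is an 11.2 kcal/mol barrier above the complex of the two partners, in free energy (low modes after Grimme, 1 atm) at ωB97M-V/def2-TZVP//B3LYP-D3(BJ)/def2-SVP in the gas phase.

Where does the step lead? The path has a -73.2 kcal/mol reaction energy between the minima at the two ends of the path, in electronic energy at ωB97M-V/def2-TZVP//B3LYP-D3(BJ)/def2-SVP in the gas phase. The same two minima give a -66.5 kcal/mol reaction energy between the minima at the two ends of the path, in electronic energy at B3LYP-D3(BJ)/def2-SVP in the gas phase. The separated molecules give a -77.8 kcal/mol reaction energy between the separate, relaxed molecules of the two sides, in electronic energy at ωB97M-V/def2-TZVP//B3LYP-D3(BJ)/def2-SVP in the gas phase. The blind forecast of -62.0 kcal/mol for the reaction energy in electronic energy between the separate, relaxed molecules of the two sides at ωB97M-V/def2-TZVP//B3LYP-D3(BJ)/def2-SVP in the gas phase proved 15.8 kcal/mol too high.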